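`Cl/[CH:9]=[CH:1]\[CH:3]=[CH2:4].FC[CH:8]=[O:6]`

Chlorine sits on C9, a reacting carbon of the diene `Cl/[CH:9]=[CH:1]\[CH:3]=[CH2:4]`, and the carbonyl carbon C8 of the aldehyde `FC[CH:8]=[O:6]` carries a fluorinated chain. In the fluoro member these two partners react as `Cl/[CH:9]=[CH:1]\[CH:3]=[CH2:4].FC[CH:8]=[O:6]>>FC[C@H:8]1[C@@H:9](Cl)[CH:1]=[CH:3][CH2:4][O:6]1`; the difluoromethyl member keeps the diene and reacts as `Cl/[CH:9]=[CH:1]\[CH:3]=[CH2:4].FC(F)C[CH:8]=[O:6]>>FC(F)C[C@H:8]1[C@@H:9](Cl)[CH:1]=[CH:3][CH2:4][O:6]1`. Two bonds form, C9-C8 and C4-O6. C8-O6 drops to a single bond, C9-C1 drops to a single bond, C3-C4 drops to a single bond, and C1-C3 rises to a double bond. The new ring holds six atoms: C8, C9, C1, C3, C4 and O6. The one change stands on the chain at C8, and the atoms that form the new bonds carry the same groups up to that chain. In the fluoro member the carbon bonded to C8 bears a single fluorine. In the difluoromethyl member that carbon is a methylene, and the next carbon along bears two fluorines. The forecaster reasoned that the aldehyde would accept electrons from the diene. It reasoned that a stronger pull on C8 should ease bond formation and bring the barrier down. The forecaster mistakenly judged that the difluoromethyl group would pull harder than the fluoro group, when by induction difluoromethyl is in fact the weaker of the two. Its pull should reach C8 only by induction through a saturated methylene, and that effect should be damped. The forecaster concluded that the two barriers would lie very close together, with the difluoromethyl member marginally lower. Here the level is ωB97M-V/def2-TZVP//B3LYP-D3(BJ)/def2-SVP in the gas phase, energies are told in electronic energy and a barrier is measured from the separated molecules, save where something else is named. The blind forecast that the two barriers would come out about the same does not hold: the barrier in electronic energy above the separated molecules at ωB97M-V/def2-TZVP//B3LYP-D3(BJ)/def2-SVP in the gas phase for the fluoro member, 29.7 kcal/mol, is lower than that for the difluoromethyl member, 31.4 kcal/mol. On the size of the gap, the blind forecast of 0.6 kcal/mol for the gap between the two barriers in electronic energy above the separated molecules at ωB97M-V/def2-TZVP//B3LYP-D3(BJ)/def2-SVP in the gas phase came out 1.1 kcal/mol too small. Side by side, the barrier in electronic energy above the separated molecules at ωB97M-V/def2-TZVP//B3LYP-D3(BJ)/def2-SVP in the gas phase of the difluoromethyl member lies 1.7 kcal/mol above that of the fluoro member. Each transition state is exo, and its reacting atoms form a ring of six atoms. The changed chain stands on C8. The next bond to ask about is C9-C8, then C4-O6, along with the charges on C9, C8, C4 and O6 and the evenness of the two bonds. The bond orders are of Wiberg's kind, in the IAO basis and the charges are IAO charges, at B3LYP-D3(BJ)/def2-SVP. The two members are about the same in the mean share of their change in bond order that the two forming bonds have made, the charge on C9, the charge on C4, the charge on C8, the charge on O6 and the synchronicity, all at the transition state. The step closes in the products `FC[C@@H]1OCC=C[C@@H]1Cl` and `FC(F)C[C@@H]1OCC=C[C@@H]1Cl`. For these two ends of the path, the reaction energy in electronic energy between the separate, relaxed molecules of the two sides at ωB97M-V/def2-TZVP//B3LYP-D3(BJ)/def2-SVP in the gas phase for the fluoro member, -29.3 kcal/mol, and that for the difluoromethyl member, -29.8 kcal/mol, are about the same. For the same two transition states, the barrier in electronic energy above the separated molecules at B3LYP-D3(BJ)/def2-SVP in the gas phase for the difluoromethyl member, 25.2 kcal/mol, is higher than that for the fluoro member, 22.7 kcal/mol.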